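What sits on the reacting atoms comes straight off the drawing of the step: `Brc1ccc(-c2cccc([C:5]3=[CH:6][C:1](=[O:10])[C:4](=[O:8])[O:3]3)c2)cc1>>Brc1ccc(-c2cccc([C:5]([CH:6]=[C:1]=[O:10])=[O:3])c2)cc1.[C-:4]#[O+:8]`. On the left stands a five-membered ring made of C5, C6, C1, C4 and O3. C5 carries the aryl group: a phenyl ring joined directly to C5, with a para-bromophenyl ring at its meta position. C5 is also joined to the ring oxygen O3 and, by a double bond, to C6. C6 bears one hydrogen beside its two ring neighbours. C1, next along the ring, is a ketone carbon with O10 on it. C4 is a second carbonyl carbon with O8 on it, and it stands between C1 and O3. The two carbonyl groups therefore sit side by side in the ring, and O3 is attached to C4 as in an ester. The bromine sits on the outer phenyl ring, away from all these atoms, and no bond of either phenyl ring is on the list of changes.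

As drawn, from left to right, this step is a loss of carbon monoxide from a furan-2,3-dione to an alpha-oxoketene.

As a bookkeeping job, this is simple to lay out. One molecule goes in, two come out, and every atom is present on both sides. Two bonds break, O3-C4 and C4-C1, and these are the two ring bonds of C4. That frees C4 from the ring, and it departs with O8 as the small product, `[C-:4]#[O+:8]`. C4-O8 is drawn as a double bond on the left and as a triple bond on the right. The ring is gone from the other product, `[O:10]=[C:1]=[CH:6][C:5](=[O:3])c1cccc(-c2ccc(Br)cc2)c1`, which is an open chain. No new bond joins atoms that were apart at the start, and the remaining changes lie between atoms already bonded to each other. O3-C5 rises to a double bond, and O3 ends as a ketone oxygen on C5. C6-C5 drops to a single bond. C1-C6 rises to a double bond, and O10 stays drawn double on C1. Reading along the chain, the aryl group is still on C5, the hydrogen is still on C6, and C1 is the end carbon of the ketene.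

A bond's progress is the share made of its change in Wiberg bond order from end to end of the path; the energies, electronic, in the gas phase, at B3LYP-D3(BJ)/def2-SVP, count from the minimum at the reactant end of the path. 28.3 kcal/mol up to the saddle point, +19.0 kcal/mol from end to end of the path. The saddle point has O3-C4 at 2.07 Å (bond order 0.25) and C4-C1 at 2.08 Å (bond order 0.36). At the saddle point the two breaking bonds have come 67% of their way on the mean; its class, 158 steps computed alike, has a median of 69%, with eight of ten from 65% to 74%: this step lies inside that span. Cut in two at their median reaction energy, +18.8 kcal/mol, these steps part so: the less uphill half has its saddle points at a median of 67%, the other half at 72%: in this class the bonds have come less far at the saddle points of the less uphill steps; this step is of the more uphill half. Beside two other classes computed alike, from the most downhill on, each with its median reaction energy and the median of how far the bonds have come at its saddle points: 410 steps of the kind a 1,3-dipolar cycloaddition of a nitrile sulfide to an alkene: -33.6 kcal/mol, 27%; 342 steps of the kind a [2+2] cycloaddition of a ketene with a carbonyl compound to a beta-lactone: -30.7 kcal/mol, 34%; this step's own class, 158 steps: +18.8 kcal/mol, 69%. Over the steps of this step's class the bond in O3-C4's place is the further along at the saddle point in 78 of every 100, the one in C4-C1's place in 0; in 22 the two are level or no call can be made; in this step O3-C4 is the further along. Within 5 points of the median of this step's class: there lie eight of ten or more of its steps, and so much a next step of the class has to allow for; less far the less uphill that next step is. At the more reliable ωB97M-V/def2-TZVP the median reaction energy for the 1,3-dipolar cycloaddition of a nitrile sulfide to an alkene would be about -44 kcal/mol in place of -33.6 kcal/mol.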